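Two bonds have to be made in `CC[N:4]=[N+:7]=[N-:3].COCC[C:5]#[CH:6]>>CC[n:4]1[n:7][n:3][cH:6][c:5]1CCOC`: N4-C5 and N3-C6. No bond is drawn as breaking: N4-N7, N7-N3 and C5-C6 all remain as links of the new ring, which has five atoms. N3, the end of the azide chain, goes to C6, the alkyne carbon that bears hydrogen. N4, the nitrogen that bears the ethyl group, goes to C5, the carbon that bears the methoxyethyl chain.

The step drawn here, read from left to right, is a 1,3-dipolar cycloaddition of an azide to an alkyne.

I want one figure for this step, and a calculation can hand me several for the same saddle point. How high is the climb? How far does the figure move as the kind of energy changes? And where does the count start, with the two molecules apart or with the pair already sitting next to each other?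

To keep the bookkeeping straight, what follows is electronic energy at ωB97M-V/def2-TZVP on geometries from B3LYP-D3(BJ)/def2-SVP in the gas phase, with each barrier counted from the separated molecules, wherever nothing else is named. The bare figure is a barrier of 20.7 kcal/mol above the separated molecules, in electronic energy at ωB97M-V/def2-TZVP//B3LYP-D3(BJ)/def2-SVP in the gas phase. Zero-point energy is the first correction to add, and it brings a barrier of 21.5 kcal/mol above the separated molecules, in electronic energy with zero-point energy at ωB97M-V/def2-TZVP//B3LYP-D3(BJ)/def2-SVP in the gas phase. Enthalpy is the next rung, with a barrier of 21.1 kcal/mol above the separated molecules, in enthalpy at ωB97M-V/def2-TZVP//B3LYP-D3(BJ)/def2-SVP in the gas phase. Free energy comes after that, and the calculation has a barrier of 33.1 kcal/mol above the separated molecules, in free energy (harmonic, 1 atm) at ωB97M-V/def2-TZVP//B3LYP-D3(BJ)/def2-SVP in the gas phase.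

Soft vibrations can be handled another way. The treatment after Grimme gives each vibration an entropy between that of a harmonic oscillator and that of a free rotor, closer to the rotor the softer the vibration, while zero-point energy and enthalpy stay harmonic. That treatment gives a barrier of 34.3 kcal/mol above the separated molecules, in free energy (low modes after Grimme, 1 atm) at ωB97M-V/def2-TZVP//B3LYP-D3(BJ)/def2-SVP in the gas phase. Switching the standard state, the harmonic treatment has a barrier of 31.2 kcal/mol above the separated molecules, in free energy (harmonic, 1 M) at ωB97M-V/def2-TZVP//B3LYP-D3(BJ)/def2-SVP in the gas phase. The same switch with the soft vibrations handled after Grimme gives a barrier of 32.4 kcal/mol above the separated molecules, in free energy (low modes after Grimme, 1 M) at ωB97M-V/def2-TZVP//B3LYP-D3(BJ)/def2-SVP in the gas phase.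

Now the starting point. Counted from the complex of the two partners the barrier in electronic energy at B3LYP-D3(BJ)/def2-SVP in the gas phase is 5.9 kcal/mol higher than counted from the separated molecules. One caution: in a basis of this size each partner borrows the other's basis functions once the two are close, which lowers the complex and the transition state by a few kcal/mol against the separated molecules (basis-set superposition). The complex as zero gives a barrier of 24.0 kcal/mol above the complex of the two partners, in electronic energy at ωB97M-V/def2-TZVP//B3LYP-D3(BJ)/def2-SVP in the gas phase. Beside it stands a barrier of 26.2 kcal/mol above the complex of the two partners, in free energy (harmonic, 1 M) at ωB97M-V/def2-TZVP//B3LYP-D3(BJ)/def2-SVP in the gas phase.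

Where does the step lead? It leads to the closed ring. The step ends in a reaction energy that comes to -67.9 kcal/mol between the minima at the two ends of the path, in electronic energy at B3LYP-D3(BJ)/def2-SVP in the gas phase. The step also has a reaction energy that comes to -70.2 kcal/mol between the minima at the two ends of the path, in electronic energy at ωB97M-V/def2-TZVP//B3LYP-D3(BJ)/def2-SVP in the gas phase.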